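Bonds to account for in `c1cc[n:8]c(C2OCCO2)c1.C[C:9](=[O:7])[O:4][OH:1]>>c1cc[n+:8]([O-:1])c(C2OCCO2)c1.C[C:9]([OH:7])=[O:4]`: N8-O1 and H1-O7 form, O1-H1 and O1-O4 break. The step drawn here, read from left to right, is an oxidation of a pyridine at nitrogen to its N-oxide by a peracid. The pyridine ring is six-membered with N8 as its one nitrogen, and N8 is drawn with two ring neighbours, both carbons, and nothing else. One of those carbons bears a hydrogen. The other bears a cyclic acetal, a five-membered ring of three carbons and two oxygens, joined through the carbon bonded to both oxygens. That acetal carbon stands two bonds from N8. The peracid is peracetic acid. C9 carries a methyl group, a double bond to O7 and a single bond to O4. O4 links C9 to O1, and O1 carries H1, which leaves O1-O4 as the one oxygen-oxygen bond in either reactant. O1 and H1 are bonded to each other in the peracid and end up on different molecules. In the pyridine product N8 bears O1, the outer oxygen of the peroxide link, by a single bond, with a formal plus charge on N8 and a formal minus charge on O1. Acetic acid is the other product: C9-O7 drops to a single bond, with the former H1 on O7, and O4-C9 rises to a double bond. Both barriers are electronic energies in the gas phase, counted from the separated molecules, on geometries from B3LYP-D3(BJ)/def2-SVP. This step's barrier is 24.1 kcal/mol at M06-2X/def2-TZVP and 20.3 kcal/mol at ωB97M-V/def2-TZVP: it moves by -3.8 kcal/mol. The median move among 58 steps of its class computed alike is -3.8 kcal/mol; eight of ten of those steps lie between -4.0 kcal/mol and -3.6 kcal/mol: this step lies inside that span. What carries over to a next step computed alike is the barrier at M06-2X/def2-TZVP plus the class's median, with an allowance of 0.2 kcal/mol, as an estimate of the barrier at ωB97M-V/def2-TZVP: in the class itself that held for eight of ten or more of the steps. By themselves this step's two barriers differ by 3.8 kcal/mol; the sum with the median is 20.3 kcal/mol, 0.0 kcal/mol the distance left: within the allowance. This step is itself among the 58 steps counted.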